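Student: What does it take, bond by bond, to get from the left side to the right side of `C[C:3]1=[CH:1][CH2:10][CH:7]=[C:6](Oc2ccccc2)[CH2:8]1>>C[c:3]1[cH:1][cH:10][cH:7][c:6](Oc2ccccc2)[cH:8]1.[H][H]`?

Tutor: H10-H8 is the new bond on the product side, and H10-C10 and C8-H8 are the bonds that are gone from it. As drawn, from left to right, this step is a loss of dihydrogen from a cyclohexa-1,4-diene to an arene. Let us take the two sides in turn. On the left stands a single molecule, a six-membered carbon ring that carries a methyl group and a phenoxy group. Its ring double bonds lie between C1 and C3 and between C6 and C7. C10 and C8 are its two methylene carbons: H10 is one of the two hydrogens on C10, and H8 is one of the two on C8. The methyl group stands on C3 and the phenoxy oxygen on C6; both of these carbons are bonded to C8, and neither is bonded to C10. On the right stand two molecules. One is dihydrogen, made up of H10 and H8. The other is the arene, a benzene ring in which C10 and C8 each bear one hydrogen. C10-C1, C10-C7, C3-C8 and C8-C6 are drawn single in the diene, and each gains double-bond character in the arene. C1-C3 and C6-C7 stand in the arene as ring bonds of that same kind.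

The class is one in which one molecule becomes two; geometries, harmonic frequencies and energies are all computed at B3LYP-D3(BJ)/def2-SVP in the gas phase; for both reaction energies the reactant side's energy is taken off the product side's: a difference between the separate, relaxed molecules of the two sides; free energies are for ideal gases at 298.15 K, each species at 1 atm. The electronic reaction energy of this step, 1.0 kcal/mol, becomes -14.1 kcal/mol in free energy: the correction amounts to -15.1 kcal/mol. By itself the entropy term is -9.3 kcal/mol: each of the two products has translation and rotation of its own, where the one reactant had a single share; beside the entropy term stands -5.8 kcal/mol of zero-point energy and thermal enthalpy. Over 8,144 computed steps of every class in which one molecule becomes two (up to 24 non-hydrogen atoms), the median of the corrections is -15.1 kcal/mol and four in five fall between -17.1 kcal/mol and -13.3 kcal/mol; for a similar step of a class not counted here: take 15.1 kcal/mol off its electronic reaction energy; margin 2.0 kcal/mol. The margin is too narrow for some kinds of splitting, though, which take off about 18 kcal/mol. In this one class 117 steps are counted: median correction -13.8 kcal/mol, four fifths of them between -15.3 kcal/mol and -13.3 kcal/mol; this step's own correction lies inside that range. With the class known, take 13.8 kcal/mol off a further step's electronic reaction energy to get the one in free energy, with a margin of 1.5 kcal/mol, as far as that range reaches from the median; a margin here is on the correction alone, not on the reaction energy's own accuracy. For this step the coarser estimate, -14.1 kcal/mol, meets the computed value to the tenth. The class's rule, worked likewise: 1.0 kcal/mol less 13.8 kcal/mol gives -12.8 kcal/mol, 1.3 kcal/mol from the computed -14.1 kcal/mol, inside the class's margin of 1.5 kcal/mol; the nearer estimate is the coarser one.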